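Before any number is quoted, look at what is drawn. In `Br[c:9]1o[cH:7][cH:3][cH:1]1` the ring has five atoms, one of them oxygen; C9 carries the bromine, while C7, C3 and C1 carry hydrogen. In `O=C/[CH:2]=[CH:6]/Cl` the aldehyde group sits on C2 and the chlorine on C6. The product `O=C[C@H:2]1[C@@H:7]2O[C@@:9](Br)([CH:1]=[CH:3]2)[C@@H:6]1Cl` shows what has to happen: C9-C6 forms and C7-C2 forms, C1-C3 rises to a double bond, and C9-C1, C3-C7 and C6-C2 each drop to a single bond. At the saddle point the reacting atoms form a ring of six atoms, in the endo arrangement, with the aldehyde's carbonyl group s-cis to the reacting C6-C2 double bond.

How high is the barrier? A sceptic asks back: in which kind of energy, and counted from where? A convention has to be fixed: barriers are counted from the separated molecules; unless something else is named they are given in electronic energy, in the gas phase, at ωB97M-V/def2-TZVP//B3LYP-D3(BJ)/def2-SVP. On these terms the calculation finds a 20.9 kcal/mol barrier in electronic energy above the separated molecules at ωB97M-V/def2-TZVP//B3LYP-D3(BJ)/def2-SVP in the gas phase.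

What does the vibrational ground state do to it? With that term included the saddle point stands at a 22.0 kcal/mol barrier in electronic energy with zero-point energy above the separated molecules at ωB97M-V/def2-TZVP//B3LYP-D3(BJ)/def2-SVP in the gas phase. And the thermal terms? The next kind of energy yields a 21.3 kcal/mol barrier in enthalpy above the separated molecules at ωB97M-V/def2-TZVP//B3LYP-D3(BJ)/def2-SVP in the gas phase. For the geometry level, going from electronic energy to enthalpy at B3LYP-D3(BJ)/def2-SVP in the gas phase moves the barrier, counted from the separated molecules, by 0.4 kcal/mol, which counts as about the same.

What happens on the way to free energy? Here the computed value is a 35.4 kcal/mol barrier in free energy (harmonic, 1 atm) above the separated molecules at ωB97M-V/def2-TZVP//B3LYP-D3(BJ)/def2-SVP in the gas phase. The soft vibrations deserve a question of their own. In the treatment after Grimme the entropy of every vibration is placed between that of a harmonic oscillator and that of a free rotor, closer to the rotor the softer the vibration is, while zero-point energy and enthalpy stay harmonic. Treated this way, the step has a 35.9 kcal/mol barrier in free energy (low modes after Grimme, 1 atm) above the separated molecules at ωB97M-V/def2-TZVP//B3LYP-D3(BJ)/def2-SVP in the gas phase. Which standard state is meant? With the other one, the same treatment leads to a 34.0 kcal/mol barrier in free energy (low modes after Grimme, 1 M) above the separated molecules at ωB97M-V/def2-TZVP//B3LYP-D3(BJ)/def2-SVP in the gas phase.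

Now the starting point of the count. From where else can the barrier be counted? With the second starting point the climb comes out as a 25.0 kcal/mol barrier in electronic energy above the complex of the two partners at ωB97M-V/def2-TZVP//B3LYP-D3(BJ)/def2-SVP in the gas phase. In free energy that zero gives a 27.1 kcal/mol barrier in free energy (low modes after Grimme, 1 atm) above the complex of the two partners at ωB97M-V/def2-TZVP//B3LYP-D3(BJ)/def2-SVP in the gas phase. How far apart do the two zeros lie at the geometry level? There, counted from the complex of the two partners the barrier in electronic energy at B3LYP-D3(BJ)/def2-SVP in the gas phase is 6.5 kcal/mol higher than counted from the separated molecules. One caution: in a basis of this size each partner borrows the other's basis functions once the two are close, which lowers the complex and the transition state by a few kcal/mol against the separated molecules (basis-set superposition).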